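Student: What does it mean when someone quotes the barrier for the rearrangement of `[CH2:8]=[CH:2][CH2:5][O:9][C:6](=[CH2:4])COC`, and how high is it?

Tutor: Let us begin with what is drawn. C6 carries three things: the methylene end C4 through a double bond, the ether oxygen O9, and a methoxymethyl group. O9 is joined to C5, and C5 sits next to the double bond between C2 and C8. In the product `[CH2:5]=[CH:2][CH2:8][CH2:4][C:6](=[O:9])COC` the new bond C4-C8 forms and O9-C5 breaks. C6-O9 rises to a double bond, and C5-C2 rises to a double bond. C4-C6 drops to a single bond, and C2-C8 drops to a single bond. The reacting atoms form a ring of six atoms at the transition state, in the boat shape.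

From the structures alone, the forecaster reasoned that the strength of the new carbonyl group should make the step strongly downhill. It reasoned that a ketone bearing the methoxymethyl group would be stabilised somewhat beyond an aldehyde. For the climb, the forecaster assumed a chair value as its baseline and expected the group on C6 to ease it slightly. The forecaster thought that eclipsing and repulsion across the ring would place the boat above the chair.

Now a convention is needed: unless something else is named, an energy here is an electronic energy at ωB97M-V/def2-TZVP on geometries from B3LYP-D3(BJ)/def2-SVP in the gas phase, and a barrier is counted from the reactant at its lowest located minimum. For the height of the saddle point, the blind forecast of 34.0 kcal/mol for the barrier in electronic energy above the reactant at its lowest located minimum at ωB97M-V/def2-TZVP//B3LYP-D3(BJ)/def2-SVP in the gas phase came out exactly right, which counts as a hit. Turning to the energy of the product side, the blind forecast of -21.0 kcal/mol for the reaction energy in electronic energy between the separate, relaxed molecules of the two sides at ωB97M-V/def2-TZVP//B3LYP-D3(BJ)/def2-SVP in the gas phase came out exactly right, which counts as a hit.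

The starting point of the count is the next thing to vary. Counting along the path itself, the calculation finds a 33.8 kcal/mol barrier in electronic energy above the minimum at the reactant end of the path at ωB97M-V/def2-TZVP//B3LYP-D3(BJ)/def2-SVP in the gas phase.

Next, keep the geometries and change the level: the barrier in electronic energy above the reactant at its lowest located minimum in the gas phase, always with the saddle point and the minima on both sides as optimised at B3LYP-D3(BJ)/def2-SVP, comes to 28.5 kcal/mol at B3LYP-D3(BJ)/def2-SVP, 29.0 kcal/mol at B3LYP/6-31G(d), 26.8 kcal/mol at B3LYP-D3(BJ)/def2-TZVP, 35.5 kcal/mol at M06-2X/def2-TZVP and 34.0 kcal/mol at ωB97M-V/def2-TZVP. As shifts, set against B3LYP-D3(BJ)/def2-SVP, B3LYP/6-31G(d)//B3LYP-D3(BJ)/def2-SVP moves the barrier, counted from the reactant at its lowest located minimum, by 0.4 kcal/mol, which counts as about the same, both in electronic energy in the gas phase. Going on, set against B3LYP-D3(BJ)/def2-SVP, B3LYP-D3(BJ)/def2-TZVP//B3LYP-D3(BJ)/def2-SVP lowers the barrier, counted from the reactant at its lowest located minimum, by 1.7 kcal/mol, both in electronic energy in the gas phase. With another functional, set against B3LYP-D3(BJ)/def2-SVP, M06-2X/def2-TZVP//B3LYP-D3(BJ)/def2-SVP raises the barrier, counted from the reactant at its lowest located minimum, by 7.0 kcal/mol, both in electronic energy in the gas phase.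

The medium comes at the end. For the polar medium, going from the gas phase to a conductor-like polarizable continuum model of acetonitrile at B3LYP-D3(BJ)/def2-SVP, in electronic energy, lowers the barrier, counted from the reactant at its lowest located minimum, by 1.1 kcal/mol, and going from the gas phase to the SMD (solvation model based on density) continuum model of acetonitrile at B3LYP-D3(BJ)/def2-SVP, in electronic energy, moves the barrier, counted from the reactant at its lowest located minimum, by 0.8 kcal/mol, which counts as about the same. For the other medium, going from the gas phase to a conductor-like polarizable continuum model of toluene at B3LYP-D3(BJ)/def2-SVP, in electronic energy, moves the barrier, counted from the reactant at its lowest located minimum, by 0.6 kcal/mol, which counts as about the same, and going from the gas phase to the SMD (solvation model based on density) continuum model of toluene at B3LYP-D3(BJ)/def2-SVP, in electronic energy, moves the barrier, counted from the reactant at its lowest located minimum, by 0.7 kcal/mol, which counts as about the same.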